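`CO[C:3]1=[CH:8][C@:4](C)([C:1](C)=O)[CH:5]=[CH:9]1`

A methoxy group sits on C3 of `CO[C:3]1=[CH:8][C@:4](C)([C:1](C)=O)[CH:5]=[CH:9]1`, and C4 carries a methyl group and an acetyl group, whose carbonyl carbon is C1. Between C3 and C4 stands C8, which has one hydrogen. The ring has five carbons and two double bonds. One double bond joins C3 to C8, and the other joins C5 to C9. Drawn out, the reaction is `CO[C:3]1=[CH:8][C@:4](C)([C:1](C)=O)[CH:5]=[CH:9]1>>CO[C:3]1=[CH:9][CH:5]=[C:4](C)[C@H:8]1[C:1](C)=O`. The step drawn here, read from left to right, is a [1,5]-sigmatropic shift of an acyl group around a cyclopentadiene ring.

C1-C4 breaks and C1-C8 forms, so the acetyl group moves from C4 to C8 and the methyl group stays on C4. In the ring, C4-C5 rises to a double bond and C3-C9 rises to a double bond, while C8-C3 drops to a single bond and C9-C5 drops to a single bond. C8 ends up carrying its hydrogen and the acetyl group.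

The forecaster pictured C1 bridging C4 and C8 at the same time. It reasoned that C1-C4 would break and C1-C8 would form in concert, with neither bond clearly ahead. The forecaster expected a single saddle point, with no intermediate or shoulder. The transition state should be central. The forecaster reasoned that the acetyl group would move more easily than a plain alkyl group, and it thought that the methoxy group on C3 would lower the barrier further.

Now the calculation. The level is B3LYP-D3(BJ)/def2-SVP in the gas phase and the energies are given in electronic energy, unless something else is named; a barrier is counted from the minimum at the reactant end of the path. By bond order is meant the Wiberg bond order in the IAO basis.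

Look at C1 and its two partners, C4 and C8: 24% into the stretch of the path in which the bonds change, the electronic energy at B3LYP-D3(BJ)/def2-SVP in the gas phase stands at 9.3 kcal/mol above the minimum at the reactant end of the path; C1-C8 is 2.19 Å long (bond order 0.11), C1-C4 is 1.60 Å long (0.84).

Where does the transition state lie? The transition state comes at 56% of the stretch of the path in which the bonds change. The blind forecast that the transition state would be central holds: the two forming and breaking bonds have made 50% of their change in bond order at the transition state, on average: by that measure (under 40% early, over 60% late) it is central; where it lies on the way, in per cent of the stretch, is another measure.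

And do C1-C8 and C1-C4 change together or one after the other? The blind forecast that the two bonds would change together along the path holds: along the path C1-C8 and C1-C4 change together. C1-C8 and C1-C4 are about equally far along at the transition state. As for the shape of the path, the blind forecast that the path would run in one stage holds: the path runs in one stage.

How high is the top of the climb? The calculation gives a 25.1 kcal/mol barrier in electronic energy above the minimum at the reactant end of the path at ωB97M-V/def2-TZVP//B3LYP-D3(BJ)/def2-SVP in the gas phase. The path itself has a 21.4 kcal/mol barrier in electronic energy above the minimum at the reactant end of the path at B3LYP-D3(BJ)/def2-SVP in the gas phase. The blind forecast of 22.0 kcal/mol for the barrier in electronic energy above the minimum at the reactant end of the path at B3LYP-D3(BJ)/def2-SVP in the gas phase was 0.6 kcal/mol too high, which counts as a hit.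

On the way down, C1-C8 and C1-C4 are the bonds to look at again: 98% into the stretch of the path in which the bonds change, the electronic energy at B3LYP-D3(BJ)/def2-SVP in the gas phase stands at 6.2 kcal/mol above the minimum at the reactant end of the path; C1-C8 is 1.57 Å long (bond order 0.89), C1-C4 is 2.27 Å long (0.08). At 98% of that stretch the path is not yet at its end: the energy there lies 6.5 kcal/mol above the minimum at the product end of the path. The step comes with a reaction energy of -0.3 kcal/mol in electronic energy between the minima at the two ends of the path at B3LYP-D3(BJ)/def2-SVP in the gas phase.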